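Notes on this one, for later. Start with the drawing: `c1(ccc(c(C(F)(F)F)c1)C#N)N1C(=O)[C@](CO)(N(C[C:1]#[CH:9])C1=O)c1ccccc1.C([N:8]=[N+:7]=[N-:6])c1ccc(F)cc1>>C(N1[C@@](CO)(C(=O)N(c2ccc(C#N)c(c2)C(F)(F)F)C1=O)c1ccccc1)[c:1]1[n:6][n:7][n:8](Cc2ccc(cc2)F)[cH:9]1`. On the left, C1 and C9 are the two alkyne carbons of the substrate. C9 carries the terminal hydrogen, and C1 carries a methylene group that sits on a nitrogen of the five-membered ring. The fluorobenzyl azide brings the chain N8, N7, N6, with the benzylic methylene on N8, the formal plus charge on N7 and the formal minus charge on N6. On the right, C1, C9, N8, N7 and N6 make a new five-membered ring, with the fluorobenzyl group on N8 and the methylene group on C1. Two bonds form: C9-N8 and C1-N6. The cyano and trifluoromethyl groups, the hydroxymethyl group and the phenyl group appear on both sides as drawn.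

Read left to right, the step is a cycloaddition of an azide to a terminal alkyne that gives the 1,4-triazole.

The forecaster was shown the drawings, the changing bonds, the method and what was asked, and no number. The forecaster reasoned that the methylene group insulates the alkyne from the ring, so only an inductive pull should reach it. It thought the para fluorine should have almost no effect behind its own methylene group. The forecaster expected a barrier like that of a simple alkyl azide on a simple alkyne. It reasoned that the cost of bending the azide and the alkyne should make up the bulk of that barrier. Dispersion contact between the aromatic rings and the large substrate could trim the value slightly, the forecaster thought. It judged the quaternary centre too remote to add much.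

For the geometry, the forecaster reasoned that a strongly exothermic step should keep both forming bonds long at the saddle point. It expected a slight difference between the two. It argued that N6 is unhindered and carries much of the azide's reactive character, so C1-N6 should be the shorter bond. It argued that N8 bears the benzyl group and should pyramidalise less readily, so C9-N8 should be the longer bond.

The origin of both energies and geometries is OrbMol v2, a neural network potential. The potential approximates ωB97M-V/def2-TZVPD. Geometries and energies both include a correction from a small network taught on related steps at the potential's target DFT level. Numbers mean gas-phase electronic energy, counted from the separated molecules.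

How high is the climb? The calculation arrives at a barrier that comes to 16.1 kcal/mol. The blind forecast of 19.0 kcal/mol for the barrier turned out 2.9 kcal/mol too high. One initial conformer stands behind the barrier.

Between the two sides of the drawn step lies an energy of reaction of -82.7 kcal/mol, between the isolated, relaxed molecules of both sides.

Now the bonds themselves. GFN2-xTB supplied the Wiberg bond orders and the charges. The alkyne carbons show a C9-C1 bond order of 2.60 in the transition state. The azide chain has an N8-N7 bond order of 1.50 beside an N7-N6 bond order of 2.08. The two new bonds appear with a C9-N8 bond order of 0.25 and a C1-N6 bond order of 0.24.

For scale, the finished ring has C9-N8 measuring 1.35 Å in the path's last minimum and C1-N6 at 1.36 Å at the path's product end.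

Turning to the saddle point, the optimised structure shows C9-N8 measuring 2.13 Å at the saddle point. The forecast of 2.21 Å for C9-N8 turned out 0.08 Å too long. The partner bond stands with C1-N6 at 2.21 Å in the transition structure. The guess of 2.11 Å for C1-N6 turned out 0.10 Å too short. Not drawn is a hydrogen bond at the transition state and at the end, from a hydroxyl hydrogen to N6.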